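The question asks which bonds change in the step `O=[S@:6]1[O:2][CH2:3][CH:1]=[CH:7][C@H:8]1c1ccncc1>>O=[S:6]=[O:2].c1cc(/[CH:8]=[CH:7]/[CH:1]=[CH2:3])ccn1`, and what the molecules on its two sides are.

C8-S6 and C3-O2 are the two bonds that have to break. The step drawn here, read from left to right, is a retro-hetero-Diels-Alder loss of sulfur dioxide from a sultine to a diene.

The reactant is a six-membered ring running S6, O2, C3, C1, C7, C8 and back to S6. S6 bears a further oxygen, doubly bonded and outside the ring, and is a stereocentre as drawn. O2 links S6 to C3, a methylene carbon. C1 and C7 share the ring's carbon-carbon double bond. C8 is the other stereocentre; it carries one hydrogen and a pyridine ring, attached through the carbon opposite the ring nitrogen.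

The product side holds two separate molecules. One is sulfur dioxide, made of S6, O2 and the outer oxygen, and in it O2-S6 rises to a double bond. The other is an open-chain diene with C8, C7, C1 and C3 in a row, the pyridine ring on C8 and a methylene end at C3. In this diene, C8-C7 rises to a double bond, C1-C3 rises to a double bond, and C7-C1 drops to a single bond. The double bond C8-C7 is drawn trans, with the pyridine ring and C1 on opposite sides.

Electronic energies in the gas phase are used throughout; by reaction energy is meant the difference between the separate, relaxed molecules of the two sides; the two levels differ in how the energy is computed, not in the structures: the geometries are those of B3LYP-D3(BJ)/def2-SVP. From B3LYP/def2-SVP to B3LYP-D3(BJ)/def2-SVP this step's reaction energy goes from 2.5 kcal/mol to 11.3 kcal/mol, a shift of +8.8 kcal/mol. Among the 326 steps counted for this class, the median shift is +7.7 kcal/mol and eight of ten fall between +6.0 kcal/mol and +8.9 kcal/mol; among those counted, this step lies inside that span. On a further step of the class, add 7.7 kcal/mol to the value at B3LYP/def2-SVP, and the result estimates that step's reaction energy at B3LYP-D3(BJ)/def2-SVP, give or take 1.7 kcal/mol (how far that span reaches from its median); the margin is on the shift between the two levels alone, not on how accurate either level is. Applied to this step, the rule turns 2.5 kcal/mol into 10.2 kcal/mol (plus 7.7 kcal/mol); at B3LYP-D3(BJ)/def2-SVP the calculation gives 11.3 kcal/mol; the two values lie 1.1 kcal/mol apart, inside the margin. A basis as small as def2-SVP describes oxidised sulfur poorly. B3LYP-D3(BJ)/def2-SVP puts this step's reaction energy too high: on the same geometries ωB97M-V/def2-TZVP gives +5.9 kcal/mol.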